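What changes at the reacting atoms of this step, and what does its barrier come to? The reacting atoms of `C#C[CH2:7][NH:4][CH:3]=O` are direct neighbours: C7 is a methylene carbon that carries the ethynyl group, and N4 is an amide nitrogen that carries the formyl group, whose carbon is C3. The step as drawn is `C#C[CH2:7][NH:4][CH:3]=O>>C#C[CH-:7][NH2+:4][CH:3]=O`. The class of this step gathers steps that start from one molecule, drawn from two public data sets and recomputed at one level, in each of which, as here, a hydrogen-nitrogen bond forms and a carbon-hydrogen bond breaks. In the steps of one class the same bonds change and the same ones share an atom; the members have at most 9 non-hydrogen atoms. The reactant is a neutral open chain of six non-hydrogen atoms: the terminal alkyne, then C7, then N4, then C3, which bears the carbonyl oxygen and one hydrogen. C7 holds two hydrogens, of which H7 is the one that reacts, and N4 holds one hydrogen. In the step C7-H7 breaks and N4-H7 forms. H7 starts on C7 and ends on N4, two atoms joined directly to each other, and the second hydrogen on C7 takes part in none of the drawn bond changes. The product `C#C[CH-:7][NH2+:4][CH:3]=O` has one new bond, N4-H7. C7 now bears one hydrogen and a formal negative charge, and N4 now bears two hydrogens and a formal positive charge. These two opposite charges stand on adjacent atoms of a molecule that is neutral overall. One level throughout, B3LYP-D3(BJ)/def2-SVP, geometries and harmonic frequencies included; 298.15 K, an ideal gas at 1 atm; in this class one molecule passes through the saddle point; each barrier is taken from the minimum at the reactant end of the path. To reach a free energy of activation the electronic barrier is corrected for zero-point energy, for thermal enthalpy and, through minus the temperature times its change, for entropy. The electronic barrier of this step, 86.8 kcal/mol, becomes 82.5 kcal/mol in free energy: the correction amounts to -4.3 kcal/mol. -0.3 kcal/mol is the entropy term by itself: translation and nearly all rotation of the single molecule carry through to the saddle point unchanged. The class is counted over 197 steps: their median correction is -3.7 kcal/mol, and four in five of them fall between -4.4 kcal/mol and -3.0 kcal/mol; the step told here lies inside that range. For a further step of the class: its electronic barrier less 3.7 kcal/mol, margin 0.7 kcal/mol: enough in at least four of five counted steps. 86.8 kcal/mol less 3.7 kcal/mol leaves 83.1 kcal/mol; computed: 82.5 kcal/mol; the gap, 0.6 kcal/mol, lies inside the margin.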